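Start with what hangs on the reacting carbons of the alkene `C/[CH:3]=[CH:9]\C1OCCO1`: C3 carries a methyl group, C9 carries the dioxolane ring, and the two share a double bond. The other partner, `[CH:4]#[N+:8][CH2-:7]`, is a short chain: C4 bears one hydrogen and a triple bond to N8, which has the plus charge, and C7 is a methylene end with the minus charge. The whole step reads `[CH:4]#[N+:8][CH2-:7].C/[CH:3]=[CH:9]\C1OCCO1>>C[C@H:3]1[CH2:7][N:8]=[CH:4][C@H:9]1C1OCCO1`. Two bonds form, C4-C9 and C7-C3. The product carries a five-membered ring with a carbon-nitrogen double bond. As drawn, from left to right, this step is a 1,3-dipolar cycloaddition of a nitrile ylide to an alkene.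

From these structures the forecaster judged both alkene substituents to be weakly donating, probably a mistake for the dioxolane, whose two oxygens make it mildly withdrawing by induction. It reasoned that the alkene offered no strong polarisation to speed the addition. The forecaster argued that such a ylide would react fastest with electron-poor alkenes, so this partner should meet a taller barrier. It also thought that the cis pair of groups would add to that barrier. For the whole step, the forecaster reasoned that a pi bond and the weak ylide pi system would become two new carbon-carbon sigma bonds in a stable cyclic imine, and that this should release energy strongly. It thought that the cis methyl and acetal in the ring would trim that gain.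

Now the energies. For all that comes next, unless the sentence names something else, read every energy as electronic energy at ωB97M-V/def2-TZVP on geometries from B3LYP-D3(BJ)/def2-SVP in the gas phase and every barrier as measured from the separated molecules. The calculation puts the saddle point at a 7.3 kcal/mol barrier above the separated molecules, in electronic energy at ωB97M-V/def2-TZVP//B3LYP-D3(BJ)/def2-SVP in the gas phase. The blind forecast of 11.5 kcal/mol for the barrier in electronic energy above the separated molecules at ωB97M-V/def2-TZVP//B3LYP-D3(BJ)/def2-SVP in the gas phase proved 4.2 kcal/mol too high.

The choice of method comes next, since a chemist reading such a number wants to know what it hangs on. Keeping the structures of the saddle point and of the minima on both sides as B3LYP-D3(BJ)/def2-SVP gave them, the barrier in electronic energy above the separated molecules in the gas phase is 4.4 kcal/mol at B3LYP-D3(BJ)/def2-SVP, 10.4 kcal/mol at B3LYP/6-31G(d), 7.6 kcal/mol at ωB97X-D/6-311+G(d,p), 6.7 kcal/mol at ωB97X-D/def2-SVP and 7.3 kcal/mol at ωB97M-V/def2-TZVP. Now each method in turn. With B3LYP-D3(BJ)/def2-SVP as the reference, B3LYP/6-31G(d)//B3LYP-D3(BJ)/def2-SVP gives a barrier, counted from the separated molecules, that is 6.0 kcal/mol higher, in electronic energy in the gas phase. Next, with B3LYP-D3(BJ)/def2-SVP as the reference, ωB97X-D/6-311+G(d,p)//B3LYP-D3(BJ)/def2-SVP gives a barrier, counted from the separated molecules, that is 3.2 kcal/mol higher, in electronic energy in the gas phase. The third comparison is this: with B3LYP-D3(BJ)/def2-SVP as the reference, ωB97X-D/def2-SVP//B3LYP-D3(BJ)/def2-SVP gives a barrier, counted from the separated molecules, that is 2.3 kcal/mol higher, in electronic energy in the gas phase.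

The continuum media come at the end of the survey. The barrier, counted from the separated molecules, rises by 2.5 kcal/mol on the way from the gas phase into a conductor-like polarizable continuum model of acetonitrile, at B3LYP-D3(BJ)/def2-SVP, in electronic energy, and the barrier, counted from the separated molecules, rises by 2.4 kcal/mol on the way from the gas phase into the SMD (solvation model based on density) continuum model of acetonitrile, at B3LYP-D3(BJ)/def2-SVP, in electronic energy. For the other solvent, the barrier, counted from the separated molecules, rises by 1.4 kcal/mol on the way from the gas phase into a conductor-like polarizable continuum model of toluene, at B3LYP-D3(BJ)/def2-SVP, in electronic energy, and the barrier, counted from the separated molecules, rises by 1.3 kcal/mol on the way from the gas phase into the SMD (solvation model based on density) continuum model of toluene, at B3LYP-D3(BJ)/def2-SVP, in electronic energy.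

That leaves the place where the step leads. The path ends with a -72.7 kcal/mol reaction energy between the minima at the two ends of the path, in electronic energy at ωB97M-V/def2-TZVP//B3LYP-D3(BJ)/def2-SVP in the gas phase. The same path has a -65.4 kcal/mol reaction energy between the minima at the two ends of the path, in electronic energy at B3LYP-D3(BJ)/def2-SVP in the gas phase. The calculation also holds a -78.3 kcal/mol reaction energy between the separate, relaxed molecules of the two sides, in electronic energy at ωB97M-V/def2-TZVP//B3LYP-D3(BJ)/def2-SVP in the gas phase. The blind forecast of -56.0 kcal/mol for the reaction energy in electronic energy between the separate, relaxed molecules of the two sides at ωB97M-V/def2-TZVP//B3LYP-D3(BJ)/def2-SVP in the gas phase proved 22.3 kcal/mol too high.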